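Start with the groups at the reacting atoms, read straight off the drawing: `C[S@:8](=[O:2])[C@:4](C)(c1ccc(C(F)(F)F)cc1)[CH3:5]>>C[S:8][OH:2].C[C:4](c1ccc(C(F)(F)F)cc1)=[CH2:5]`. As drawn, from left to right, this step is a sulfoxide syn elimination.

The reactant is a sulfoxide, and no atom in it carries a formal charge as drawn. S8 bears a methyl group, the doubly bonded O2 and C4, and it is drawn as a stereocentre. C4 bears S8, a methyl group, the methyl carbon C5 and a benzene ring, and that ring has a trifluoromethyl group para to C4. The two methyl groups on C4 are alike in the plain drawing; the labels pick out C5, and one of its three hydrogens is called H5 here. C4 itself has no hydrogen. O2 has none in the reactant either, and it is the atom that receives H5.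

H5 passes from C5 to O2: the H5-C5 bond breaks and the H5-O2 bond forms. The C4-S8 bond breaks as well, in the same step. C5-C4 rises to a double bond. The sulfur-oxygen bond is drawn double on the left and single on the right.

Two molecules stand on the right. S8 ends up in `C[S:8][OH:2]`, a sulfenic acid with its methyl group on S8 and the former H5 on O2. C4 and C5 end up in the alkene `[CH2:5]=[C:4](C)c1ccc(C(F)(F)F)cc1`, where C5 is a methylene end and C4 bears the benzene ring and the other methyl group.

The zero of every barrier is the reactant at its lowest located minimum; the barriers told here are electronic energies, all at B3LYP-D3(BJ)/def2-SVP; the structures are the gas-phase ones throughout, and a solvent model is laid on them in single-point calculations. From the gas phase to a conductor-like polarizable continuum model of toluene this step's barrier goes from 19.8 kcal/mol to 20.7 kcal/mol: a change of +0.9 kcal/mol. In the class as counted, 106 steps, the shifts centre on a median of +1.1 kcal/mol, with eight of ten inside +0.4 kcal/mol to +1.6 kcal/mol; this step, itself counted, lies within that span. If a further step of this class is in question, add 1.1 kcal/mol to its barrier in the gas phase to estimate the one in the conductor-like model of toluene, the margin being 0.7 kcal/mol (so far does the span reach from its median); the margin is on the shift alone, not on how true the continuum model is; more than half of the median shift is margin here (0.7 kcal/mol of 1.1 kcal/mol): the direction carries to a further step, the size much less so. Carried out on this step, the rule gives 19.8 kcal/mol plus 1.1 kcal/mol, that is 20.9 kcal/mol; in the conductor-like model of toluene the calculation finds 20.7 kcal/mol, so that 0.2 kcal/mol lies between the two, inside the margin; without the 1.1 kcal/mol of the rule the gap is 0.9 kcal/mol. This step's gas-phase barrier is better taken from ωB97M-V/def2-TZVP, which on the same geometries gives 34.4 kcal/mol.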